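`C[N-:3][N+:9]#[C:5]C(F)(F)F.C[C:4]#[CH:8]>>C[n:3]1[n:9][c:5](C(F)(F)F)[c:4](C)[cH:8]1`

`C[N-:3][N+:9]#[C:5]c1ccc(F)cc1.C[C:4]#[CH:8]>>C[n:3]1[n:9][c:5](-c2ccc(F)cc2)[c:4](C)[cH:8]1`

The pair shown is made of two reactions of a single class: from left to right as drawn, a 1,3-dipolar cycloaddition of a nitrile imine to an alkyne each time.

The single change: C5 carries a trifluoromethyl group in the trifluoromethyl member and a 4-fluorophenyl group in the 4-fluorophenyl member. Left-hand side, both members: two separate molecules. One is the nitrile imine, a chain running from a methyl group through N3, with its formal negative charge, and N9, with its formal positive charge, to C5, with N9 triple-bonded to C5. The other is the alkyne, C4 triple-bonded to C8, with a methyl group on C4 and a hydrogen on C8. Right-hand side: one molecule, a five-membered ring with no formal charges. Going round it: N3, N9, C5, C4, C8. New on the right are C5-C4 and N3-C8, the two bonds that form and close the ring. Gone are the triple bonds between C5 and N9 and between C4 and C8; each of these atom pairs stays joined as a ring bond. The changed group sits directly on C5 on both sides, an atom whose bonds change: on the left C5 is the end of the chain, on the right the ring atom between N9 and C4. The fluorine of the 4-fluorophenyl group stands on the ring position opposite the carbon bonded to C5.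

Only the level changes; the reaction energies stay electronic and in the gas phase; the four numbers rest on the structures optimised at B3LYP-D3(BJ)/def2-SVP; both reaction energies are defined alike: the difference between the separate, relaxed molecules of the two sides, with the left-hand side subtracted; reaction energies are ranked with their signs, the more negative being the lower, and not ranked at 1.0 kcal/mol or less apart.

For the reaction energy at B3LYP/def2-SVP the calculation returns -109.1 kcal/mol for the trifluoromethyl member and -102.2 kcal/mol for the 4-fluorophenyl member: the trifluoromethyl member is lower in reaction energy by 6.9 kcal/mol.

At B3LYP-D3(BJ)/def2-SVP the trifluoromethyl member shows a reaction energy of -115.2 kcal/mol, the 4-fluorophenyl member one of -109.4 kcal/mol, so that the trifluoromethyl member lies 5.8 kcal/mol lower.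

The difference, the 4-fluorophenyl member's reaction energy less the trifluoromethyl member's, is itself a reaction energy: that of a formal exchange, the 4-fluorophenyl member's reaction run forwards and the trifluoromethyl member's run backwards.

Between B3LYP/def2-SVP and B3LYP-D3(BJ)/def2-SVP the shifts in reaction energy are -6.1 kcal/mol for the trifluoromethyl member, -7.2 kcal/mol for the 4-fluorophenyl member; the difference reads +6.9 kcal/mol at B3LYP/def2-SVP and +5.8 kcal/mol at B3LYP-D3(BJ)/def2-SVP and so changes by 1.1 kcal/mol.

For 114 pairs from 136 reactions of the class, signs aside, the median is 7.9 kcal/mol for a reaction energy's shift and 0.5 kcal/mol for a difference's change, and 1.4 kcal/mol bounds the change in eight pairs out of ten; 94 pairs can be ranked at B3LYP/def2-SVP, and at B3LYP-D3(BJ)/def2-SVP the ranking is unchanged in 85, reversed in none and lost, as too close, in 9; that count includes this pair.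

On a further pair from this class, no correction is applied: the difference at B3LYP/def2-SVP is taken over at B3LYP-D3(BJ)/def2-SVP, and eight times out of ten that misses by 1.4 kcal/mol or less; the ranking is kept in 85 of 94 ranked pairs; one reaction energy alone shifts by 7.9 kcal/mol in the median, at least double the 0.5 kcal/mol of a difference; agreement between the two settings is counted; the accuracy of either level is a separate matter.

Carried over unchanged, this pair's difference would be off by 1.1 kcal/mol, within the 1.4 kcal/mol allowed; the ranking is the same both times: the trifluoromethyl member lies lower at B3LYP/def2-SVP and at B3LYP-D3(BJ)/def2-SVP.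

How often such an estimate holds was counted on some computed cases of the class; for further cases it may hold less often.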